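Start with the groups on and next to the reacting atoms in `CS[C:1]1=[C:6](C)[C@@:3]2(C(F)(F)F)[C:10](=O)[O:5][C@@H:11]1[CH:4]=[CH:9]2>>O=[C:10]=[O:5].CS[c:1]1[cH:11][cH:4][cH:9][c:3](C(F)(F)F)[c:6]1C`. C3 carries the trifluoromethyl group and is bonded to the carbonyl carbon C10. C11 carries one hydrogen and is bonded to the ring oxygen O5. Next door, C6 (bonded to C3) has a methyl group and C1 (bonded to C11) has the methylthio group, while C9 and C4 carry one hydrogen each. As drawn, from left to right, this step is a retro-Diels-Alder loss of carbon dioxide from the bicyclic adduct of a 2-pyrone and an alkyne.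

The reactant `CS[C:1]1=[C:6](C)[C@:3]2(C(F)(F)F)[CH:9]=[CH:4][C@H:11]1[O:5][C:10]2=O` is a bicycle with C3 and C11 as its bridgeheads. Three two-atom bridges link them: C6 and C1, joined by a double bond; C9 and C4, also joined by a double bond; and the lactone bridge of C10 and O5, where C10 also holds the carbonyl oxygen.

Two bonds break, C3-C10 and C11-O5. This takes the lactone bridge out of the bicycle. C10 leaves with O5 and the carbonyl oxygen as `O=[C:10]=[O:5]`, in which O5-C10 rises to a double bond. The six remaining carbons make up the new benzene ring of `CS[c:1]1[cH:11][cH:4][cH:9][c:3](C(F)(F)F)[c:6]1C`, with C6-C1, C9-C4, C3-C9, C3-C6, C4-C11 and C11-C1 as its ring bonds. In that ring, C3 now bears the trifluoromethyl group as its one substituent and C11 bears its hydrogen.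

Geometries from B3LYP-D3(BJ)/def2-SVP; on them electronic energies in the gas phase, barriers from the reactant at its lowest located minimum. -0.1 kcal/mol: by so much this step's barrier moves from B3LYP/def2-SVP, 16.4 kcal/mol, to B3LYP-D3(BJ)/def2-SVP, 16.3 kcal/mol. Over 357 steps of the class, computed alike, that change has a median of -0.4 kcal/mol; its middle eight tenths run from -0.7 kcal/mol to -0.1 kcal/mol: this step lies at the upper edge of that span. For a next step of this class computed alike, add the class's median to its barrier at B3LYP/def2-SVP and allow 0.3 kcal/mol either way for the barrier at B3LYP-D3(BJ)/def2-SVP: in the class itself that held for eight of ten or more of the steps. Taken as it is, this step's barrier at B3LYP/def2-SVP misses the one at B3LYP-D3(BJ)/def2-SVP by 0.1 kcal/mol; with the median added the sum reads 16.0 kcal/mol and misses by 0.3 kcal/mol: within the allowance; here the barrier at B3LYP/def2-SVP taken as it is lies nearer than the sum. This step belongs to the 357 steps counted.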